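Let us start with what is on the board. In `C=[C:7]([N:1]=[C:8](N)N)[N:3](C)C` the vinyl carbon C7 carries a methylene end, N1 and N3, while N1 is double-bonded to C8 and C8 bears two amino groups. N3 holds two methyl groups. In `C=[C:7]([N:1]=[C:8](N)N)[N:3](C)N` one of those methyl groups is replaced by an amino group, and nothing else differs. The change sits directly on N3, an atom that loses one bond and gains another. We need N3-C7 to break and N3-C8 to form. C8-N1 drops to a single bond and C7-N1 rises to a double bond. At the transition state the reacting atoms form a ring of four atoms.

What should the new group do? The forecaster reasoned that the lone pair on N3 would have to give up its conjugation into the vinyl-amidine system when N3 pivots toward C8. Two methyl groups should make N3 a stronger donor and leave more double-bond character in N3-C7 to break. The forecaster thought that the electronegative amino group with its neighbouring lone pair would weaken that donation. It also expected N3 to be a better nucleophile toward C8 in the amino member. The forecaster concluded that the amino member would have the lower barrier, and it guessed a figure for the gap.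

Now the barriers. Barriers are counted from the minimum at the reactant end of the path; unless something else is named they are given in electronic energy, in the gas phase, at ωB97M-V/def2-TZVP//B3LYP-D3(BJ)/def2-SVP. The blind forecast that the amino member would have the lower barrier holds: the barrier in electronic energy above the minimum at the reactant end of the path at ωB97M-V/def2-TZVP//B3LYP-D3(BJ)/def2-SVP in the gas phase for the amino member, 54.0 kcal/mol, is lower than that for the methyl member, 55.4 kcal/mol. As for the size of the gap, the blind forecast of 2.0 kcal/mol for the gap by which the amino member would lie below the other, both barriers taken in electronic energy above the minimum at the reactant end of the path at ωB97M-V/def2-TZVP//B3LYP-D3(BJ)/def2-SVP in the gas phase, came out 0.6 kcal/mol too large, which counts as a hit. Set side by side, the barrier in electronic energy above the minimum at the reactant end of the path at ωB97M-V/def2-TZVP//B3LYP-D3(BJ)/def2-SVP in the gas phase of the amino member lies 1.4 kcal/mol below that of the methyl member.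

Next we look at each transition state. By bond order is meant the Wiberg bond order in the IAO basis, by charge the IAO charge, at B3LYP-D3(BJ)/def2-SVP. The changed group stands on N3. Our next question is the charge on that atom. The charge on N3 at the transition state of the amino member, -0.08 e, is more positive than that at the transition state of the methyl member, -0.15 e. What about the two bonds that move, N3-C7 and N3-C8, and the two carbons they join? The two members are about the same in the mean share of their change in bond order that the two forming and breaking bonds have made, the charge on C8, the charge on C7 and the synchronicity, all at the transition state. Where does each transition state stand along the path? The transition state is late in both members.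

Then we go to the other end of the path, to `C=C=NC(N)(N)N(C)C` and its amino counterpart `C=C=NC(N)(N)N(C)N`. The reaction energy in electronic energy between the minima at the two ends of the path at ωB97M-V/def2-TZVP//B3LYP-D3(BJ)/def2-SVP in the gas phase for the amino member, 24.4 kcal/mol, is lower than that for the methyl member, 27.0 kcal/mol.

One last look, at the level that supplied the geometries. The calculation gives a barrier of 58.6 kcal/mol in electronic energy above the minimum at the reactant end of the path at B3LYP-D3(BJ)/def2-SVP in the gas phase for the methyl member. Beside it stands a barrier of 57.4 kcal/mol in electronic energy above the minimum at the reactant end of the path at B3LYP-D3(BJ)/def2-SVP in the gas phase for the amino member.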